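`C=[C:3]=[C:5](C)/[C:1](N)=[N:7]\C`

The reacting atoms C1, C5, C3 and N7 form a ring of four atoms at the saddle point. In the reactant `C=[C:3]=[C:5](C)/[C:1](N)=[N:7]\C` they lie in an open chain: N7, which carries a methyl group, is doubly bonded to C1; C1 bears the amino group and is singly bonded to C5; C5 bears a methyl group and is doubly bonded to C3, the middle carbon of the allene unit. The product `C=[C:3]1[N:7](C)[C:1](N)=[C:5]1C` holds the same atoms joined in a cycle. N7-C3 forms. C5-C3 drops to a single bond. C1-C5 rises to a double bond. C1-N7 drops to a single bond. The terminal methylene group stays doubly bonded to its neighbour and ends outside the cycle. The whole step is `C=[C:3]=[C:5](C)/[C:1](N)=[N:7]\C>>C=[C:3]1[N:7](C)[C:1](N)=[C:5]1C`.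

The saddle point and the minima on both sides were optimised at B3LYP-D3(BJ)/def2-SVP in the gas phase; every other level is a single point on those geometries. As a convention, energies are given in electronic energy at B3LYP-D3(BJ)/def2-SVP in the gas phase, unless something else is named, and a barrier is counted from the minimum at the reactant end of the path. How high is the barrier at the geometry's own level, and where does the product lie? The optimised structures yield a barrier of 42.5 kcal/mol in electronic energy above the minimum at the reactant end of the path at B3LYP-D3(BJ)/def2-SVP in the gas phase. For the two ends the calculation finds a reaction energy in electronic energy between the minima at the two ends of the path at B3LYP-D3(BJ)/def2-SVP in the gas phase that comes to 3.4 kcal/mol.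

What does the number become when the dispersion term is left out? The single points give a barrier of 42.6 kcal/mol in electronic energy above the minimum at the reactant end of the path at B3LYP/def2-SVP//B3LYP-D3(BJ)/def2-SVP in the gas phase. Here, at B3LYP-D3(BJ)/def2-SVP, in electronic energy, the D3(BJ) dispersion term moves the barrier, counted from the minimum at the reactant end of the path, by 0.0 kcal/mol, which counts as about the same. The accompanying result is a reaction energy in electronic energy between the minima at the two ends of the path at B3LYP/def2-SVP//B3LYP-D3(BJ)/def2-SVP in the gas phase that comes to 2.6 kcal/mol.

What do the two levels with the other basis set give for this saddle point? One of them returns a barrier of 46.5 kcal/mol in electronic energy above the minimum at the reactant end of the path at M06-2X/def2-TZVP//B3LYP-D3(BJ)/def2-SVP in the gas phase. Accordingly, in electronic energy in the gas phase, the change from B3LYP-D3(BJ)/def2-SVP to M06-2X/def2-TZVP//B3LYP-D3(BJ)/def2-SVP raises the barrier, counted from the minimum at the reactant end of the path, by 4.0 kcal/mol. Beside it stands a reaction energy in electronic energy between the minima at the two ends of the path at M06-2X/def2-TZVP//B3LYP-D3(BJ)/def2-SVP in the gas phase that comes to 3.6 kcal/mol. The remaining level returns a barrier of 45.0 kcal/mol in electronic energy above the minimum at the reactant end of the path at ωB97M-V/def2-TZVP//B3LYP-D3(BJ)/def2-SVP in the gas phase. Its companion is a reaction energy in electronic energy between the minima at the two ends of the path at ωB97M-V/def2-TZVP//B3LYP-D3(BJ)/def2-SVP in the gas phase that comes to 3.2 kcal/mol. As for the shift, in electronic energy in the gas phase, the change from B3LYP-D3(BJ)/def2-SVP to ωB97M-V/def2-TZVP//B3LYP-D3(BJ)/def2-SVP raises the barrier, counted from the minimum at the reactant end of the path, by 2.4 kcal/mol.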